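`C/[N+:4]([CH2-:8])=[CH:6]\C#N.CC(=O)N[CH:7]=[CH2:9]`

I begin with the bonds. C6-C9 forms. C8-C7 forms. In the same step C9-C7 and N4-C6 each drop to a single bond. The two molecules are `C/[N+:4]([CH2-:8])=[CH:6]\C#N` and `CC(=O)N[CH:7]=[CH2:9]`. C6 carries the cyano group, C8 is the methylene end with the formal negative charge, and N4 between them holds the formal positive charge. C7 bears the acetamide nitrogen, C9 is the terminal methylene of the alkene. Joining both ends closes a five-membered ring, `CC(=O)N[C@H:7]1[CH2:8][N:4](C)[C@@H:6](C#N)[CH2:9]1`. The transition state is the endo one.

How high is the barrier? Which kind of energy do I mean by that, and from where do I count? I fix a convention now: unless something else is named, an energy here is an electronic energy at ωB97M-V/def2-TZVP on geometries from B3LYP-D3(BJ)/def2-SVP in the gas phase, and a barrier is counted from the separated molecules.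

With that settled, the calculation finds a 2.5 kcal/mol barrier in electronic energy above the separated molecules at ωB97M-V/def2-TZVP//B3LYP-D3(BJ)/def2-SVP in the gas phase. That is one number for this saddle point. I go on to the next kind of energy.

Zero-point energy is the vibrational energy that a molecule keeps even in its lowest vibrational state. With it included I get a 4.2 kcal/mol barrier in electronic energy with zero-point energy above the separated molecules at ωB97M-V/def2-TZVP//B3LYP-D3(BJ)/def2-SVP in the gas phase. Next stop, enthalpy: the same saddle point shows a 3.5 kcal/mol barrier in enthalpy above the separated molecules at ωB97M-V/def2-TZVP//B3LYP-D3(BJ)/def2-SVP in the gas phase.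

I move one kind further. The climb then comes out as a 17.6 kcal/mol barrier in free energy (harmonic, 1 atm) above the separated molecules at ωB97M-V/def2-TZVP//B3LYP-D3(BJ)/def2-SVP in the gas phase. On the geometry level, going from electronic energy to free energy (harmonic, 1 atm) at B3LYP-D3(BJ)/def2-SVP in the gas phase raises the barrier, counted from the separated molecules, by 15.1 kcal/mol. I treat the low modes differently and obtain an 18.1 kcal/mol barrier in free energy (low modes after Grimme, 1 atm) above the separated molecules at ωB97M-V/def2-TZVP//B3LYP-D3(BJ)/def2-SVP in the gas phase. I go back to the harmonic treatment and change the standard state, which leaves me with a 15.7 kcal/mol barrier in free energy (harmonic, 1 M) above the separated molecules at ωB97M-V/def2-TZVP//B3LYP-D3(BJ)/def2-SVP in the gas phase.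

Same saddle point throughout. Now the other question: from where do I count? I change the starting point and keep everything else. I then find a 12.6 kcal/mol barrier in electronic energy above the complex of the two partners at ωB97M-V/def2-TZVP//B3LYP-D3(BJ)/def2-SVP in the gas phase. The same zero also gives a 14.7 kcal/mol barrier in free energy (harmonic, 1 M) above the complex of the two partners at ωB97M-V/def2-TZVP//B3LYP-D3(BJ)/def2-SVP in the gas phase.

How far apart do the two zeros lie on the level of the geometries? There, counted from the complex of the two partners the barrier in electronic energy at B3LYP-D3(BJ)/def2-SVP in the gas phase is 13.0 kcal/mol higher than counted from the separated molecules. Keep basis-set superposition in mind: with a double-zeta basis, partners that sit close use each other's basis functions, so the complex and the saddle point both come out a few kcal/mol too low relative to the separated molecules.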